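Bonds to make and break in `C[C:8](C)=[N+:7]=[CH-:3].C#[CH:1]>>C#[C:1][C:8](C)(C)[N:7]=[CH2:3]`: C8-C1 and C3-H1 form, C1-H1 breaks, and C8-N7 drops to a single bond. A carbon-carbon bond forms, a carbon-hydrogen bond forms, a carbon-hydrogen bond breaks and a carbon-nitrogen double bond becomes a single bond: this pattern the step shares with the other members of its class, steps that start from two molecules, all from a public data set, all recomputed alike. For the class it counts which bonds change and which of them share an atom, nothing else in the molecules; no member has more than 9 non-hydrogen atoms.

One molecule, `C[C:8](C)=[N+:7]=[CH-:3]`, is a chain of three atoms, C3, N7 and C8, with a double bond on each side of N7. N7 carries the formal plus charge and C3 the formal minus charge. C3 has a single hydrogen of its own, while C8 has two methyl groups and no hydrogen. The partner, `C#[CH:1]`, is ethyne: a carbon-carbon triple bond with one hydrogen on each end, and at the end labelled C1 that hydrogen is H1. The chain reacts at both of its ends: C8 picks up C1, and C3 picks up H1 from that same carbon, in the same step. New in the product, `C#[C:1][C:8](C)(C)[N:7]=[CH2:3]`, is a carbon C8 bearing two methyl groups, N7 and the ethynyl group attached through C1. C3 has become a methylene end with the former H1 as its second hydrogen, and the formal charges are gone.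

Barriers from the separated molecules, in electronic energy, in the gas phase, on geometries optimised at B3LYP-D3(BJ)/def2-SVP. The barrier of this step: 16.6 kcal/mol at B3LYP/def2-SVP; 11.4 kcal/mol at B3LYP-D3(BJ)/def2-SVP; the move, -5.2 kcal/mol. Of its class 54 steps are computed alike: for them that move has a median of -5.5 kcal/mol, and eight of ten lie between -7.0 kcal/mol and -4.3 kcal/mol: this step lies inside that span. For a next step of this class computed alike, add the class's median to its barrier at B3LYP/def2-SVP and allow 1.5 kcal/mol either way for the barrier at B3LYP-D3(BJ)/def2-SVP: the sum lay that near in eight of ten or more of the steps counted. With nothing added this step's barriers at B3LYP/def2-SVP and at B3LYP-D3(BJ)/def2-SVP lie 5.2 kcal/mol apart; adding the median gives 11.1 kcal/mol and leaves 0.3 kcal/mol: within the allowance. The 54 steps counted include this step.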